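Let us start with what sits on the reacting atoms. The first partner is `[CH2:2]=[C:4](C)/[C:8](O)=[CH:1]/N`, a chain of four carbons with two double bonds as drawn: C2 is a bare methylene end, C4 carries a methyl group, C8 carries the hydroxy group, and C1 carries the amino group and one hydrogen. The second partner is ethane, `C[CH3:7]`, where C7 is one of its two equivalent carbons and H7 one of the hydrogens on it. The product is `C[CH2:7][CH:1](N)[C:8](O)=[C:4](C)[CH3:2]`. Reading across the arrow, C7-H7 breaks. C2-H7 forms, which turns the methylene end into a methyl group. C1-C7 forms, which puts an ethyl group beside the amino group. Inside the chain, C2-C4 drops to a single bond, C1-C8 drops to a single bond, and C8-C4 rises to a double bond. The reacting atoms H7, C7, C1, C8, C4 and C2 close a ring of six at the transition state.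

What would one say with only these drawings on the board? The forecaster reasoned that ethane should be a poor giver of hydrogen, since its carbon-hydrogen bond was thought to be strong and unpolarized with nothing next to it to weaken it. The transfer of H7 was expected to cost a great deal before the new bonds pay anything back, so the forecaster expected a high barrier. The forecaster thought that the amino and hydroxy groups would make C1 the attacking carbon (a mistake for the amino group, which makes C8 and C2 nucleophilic instead), but it reasoned that C7 would offer nothing to attack until the hydrogen had moved away. The carbon-hydrogen cleavage was thus expected to run in front of the carbon-carbon closure. The forecaster judged that the energy released would be offset by the lost conjugation, so the saddle point should sit in the middle of the path. It reasoned that all six atoms would have to stay together, so a single continuous stage without a hidden intermediate was expected.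

Now we walk the path, and we need two conventions: what follows is electronic energy at B3LYP-D3(BJ)/def2-SVP in the gas phase wherever nothing else is named, with each barrier counted from the complex of the two partners. Also, by bond order is meant the Wiberg bond order in the IAO basis, by charge the IAO charge.

We look at the hydrogen between its two carbons, and at the gap between C1 and C7: at 24% of the stretch of the path in which the bonds change the electronic energy at B3LYP-D3(BJ)/def2-SVP in the gas phase is 47.5 kcal/mol above the complex of the two partners, with C2-H7 at 1.37 Å (bond order 0.47), C1-C7 at 2.59 Å (0.19), C7-H7 at 1.47 Å (0.47). The top of the profile comes close by, and the computed climb is a 48.9 kcal/mol barrier in electronic energy above the complex of the two partners at B3LYP-D3(BJ)/def2-SVP in the gas phase. On the same geometries the second functional returns a 56.2 kcal/mol barrier in electronic energy above the complex of the two partners at ωB97M-V/def2-TZVP//B3LYP-D3(BJ)/def2-SVP in the gas phase. As to the height, the blind forecast of 55.0 kcal/mol for the barrier in electronic energy above the complex of the two partners at B3LYP-D3(BJ)/def2-SVP in the gas phase lies 6.1 kcal/mol over the calculated value.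

Where on the path is that top? The transition state lies at 28% of the stretch of the path in which the bonds change. The blind forecast that the transition state would be central holds: judged by how far the bond changes have come, the transition state is central.

What remains to watch is the carbon-carbon contact, so we go to the product end of the stretch, where at 99% of the stretch of the path in which the bonds change the electronic energy at B3LYP-D3(BJ)/def2-SVP in the gas phase is 12.9 kcal/mol above the complex of the two partners, with C2-H7 at 1.09 Å (bond order 0.94), C1-C7 at 1.89 Å (0.84), C7-H7 at 2.24 Å (0.01).

Concerning the sequence of the two bonds at C7, the blind forecast that C7-H7 would change before C1-C7 along the path holds: along the path C1-C7 lags behind C7-H7. On the question of an intermediate along the way, the forecast that the path would run in one stage holds: along the path the bonds change in one stage.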